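Notes to self, reading the groups on and next to the reacting atoms straight off the drawing: `C[S@@:8]([CH2:3][C:4](OC(F)(F)F)=[CH2:6])=[O:2]>>C[S:8][O:2][CH2:6][C:4](OC(F)(F)F)=[CH2:3]`. As drawn, from left to right, this step is a [2,3]-sigmatropic rearrangement of an allylic sulfoxide or selenoxide (the Mislow-Evans type).

Reactant, atom by atom. S8 is the sulfoxide sulfur, drawn with a defined configuration. It carries a methyl group, the doubly bonded oxygen O2 and the methylene carbon C3. The methyl group stays on S8 on both sides of the arrow. C3 links S8 to the alkene carbon C4. C4 bears a trifluoromethoxy group, attached through that group's own oxygen, and this attachment is drawn the same on both sides. C6 is the methylene end of the C6-C4 double bond and carries two hydrogens. So the allyl unit runs C3, C4, C6, with sulfur on one end, a bare methylene at the other, and the trifluoromethoxy group on the middle carbon.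

Now the bonds. The new bond is C6-O2, joining the sulfoxide oxygen to the methylene end of the alkene. C3-S8 breaks, which detaches sulfur from the opposite end of the allyl unit. C4-C3 rises to a double bond, C6-C4 drops to a single bond, and S8-O2 drops to a single bond. At the saddle point the reacting atoms form a ring of five atoms: S8, O2, C6, C4 and C3.

In the product, `[CH2:3]=[C:4]([CH2:6][O:2][S:8]C)OC(F)(F)F`, the drawn configuration at S8 is gone, and S8 bears the methyl group and O2 alone. O2 now links S8 to C6, and the double bond lies between C4 and the methylene end C3.

Counted from the reactant at its lowest located minimum: electronic energies, gas phase, geometries from B3LYP-D3(BJ)/def2-SVP throughout. This step's barrier reads 16.2 kcal/mol at B3LYP-D3(BJ)/def2-SVP and 21.6 kcal/mol at B3LYP-D3(BJ)/def2-TZVP, a move by +5.4 kcal/mol. Over 114 steps of the class, computed alike, that change has a median of +5.9 kcal/mol; its middle eight tenths run from +2.4 kcal/mol to +7.3 kcal/mol: this step lies inside that span. For a next step of this class computed alike: add the class's median to the barrier at B3LYP-D3(BJ)/def2-SVP and allow for 3.5 kcal/mol: in eight of ten or more of these steps the sum lay that near the barrier at B3LYP-D3(BJ)/def2-TZVP. For this step the sum is 22.1 kcal/mol and the barrier at B3LYP-D3(BJ)/def2-TZVP 21.6 kcal/mol: 0.5 kcal/mol apart, within the allowance; taken as it is, the barrier at B3LYP-D3(BJ)/def2-SVP misses that at B3LYP-D3(BJ)/def2-TZVP by 5.4 kcal/mol; this step is itself among the 114 steps counted.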